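I start with what is drawn. The methoxymethyl member is `CC[C@H:9](COC)[C:6](=O)[N:5]=[N+:1]=[N-:2]`, and the isopropyl member is `CC[C@H:9]([C:6](=O)[N:5]=[N+:1]=[N-:2])C(C)C`. In both, C9 carries an ethyl group and a hydrogen. C9 is joined to the carbonyl carbon C6, and C6 is joined to the azide through N5. I write the step out for one member: `CC[C@H:9](COC)[C:6](=O)[N:5]=[N+:1]=[N-:2]>>CC[C@H:9](COC)[N:5]=[C:6]=O.[N:1]#[N:2]`. C9-N5 forms. C9-C6 breaks. N5-N1 breaks, and dinitrogen leaves. C6-N5 rises to a double bond, and N1-N2 rises to a triple bond. So C9 is the carbon that moves from C6 to N5.

What differs? Only the group on C9. That group sits directly on a reacting atom. In one member it is methoxymethyl, with its oxygen two bonds from C9. In the other it is isopropyl.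

Now the forecast from the structures. The forecaster expected C9 to carry partial positive character at the transition state. The forecaster reasoned that donation into C9 would lower the barrier and withdrawal from C9 would raise it. The forecaster reasoned that the isopropyl group would donate density into C9. The forecaster thought the oxygen of the methoxymethyl group would draw density from C9 through the methylene. It expected the oxygen to be too far off for any lone-pair help. The forecaster expected the isopropyl member to have the lower barrier, and it guessed a size for the gap.

The level is ωB97M-V/def2-TZVP//B3LYP-D3(BJ)/def2-SVP in the gas phase and the energies are given in electronic energy, unless something else is named; a barrier is counted from the reactant at its lowest located minimum. On the order of the two members, the blind forecast that the isopropyl member would have the lower barrier holds: the barrier in electronic energy above the reactant at its lowest located minimum at ωB97M-V/def2-TZVP//B3LYP-D3(BJ)/def2-SVP in the gas phase for the methoxymethyl member, 27.5 kcal/mol, is higher than that for the isopropyl member, 25.5 kcal/mol. The blind forecast of 1.8 kcal/mol for the gap by which the isopropyl member would lie below the other, both barriers taken in electronic energy above the reactant at its lowest located minimum at ωB97M-V/def2-TZVP//B3LYP-D3(BJ)/def2-SVP in the gas phase, came out 0.2 kcal/mol too small, which counts as a hit. Taken from one member to the other in the calculation, the barrier in electronic energy above the reactant at its lowest located minimum at ωB97M-V/def2-TZVP//B3LYP-D3(BJ)/def2-SVP in the gas phase of the methoxymethyl member lies 2.0 kcal/mol above that of the isopropyl member.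

Now I go to the transition states. I ask about the bonds at C9, C9-N5 and C9-C6, and then about N5-N1. Bond orders are Wiberg bond orders in the IAO basis, at B3LYP-D3(BJ)/def2-SVP. The two members are about the same in the C9-N5 distance, the C9-C6 distance, the N5-N1 distance, the mean share of their change in bond order that the three forming and breaking bonds have made and the synchronicity, all at the transition state. Inside each member I want the ranking of the bonds. At the transition state of the methoxymethyl member, N5-N1 is further along than C9-N5, and N5-N1 is further along than C9-C6 at the transition state of the methoxymethyl member. At the transition state of the isopropyl member, N5-N1 is further along than C9-N5, and N5-N1 is further along than C9-C6 at the transition state of the isopropyl member.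

Where on the path does the saddle point sit? The transition state is early in both members.

Where does the step end, with dinitrogen gone? The reaction energy in electronic energy between the separate, relaxed molecules of the two sides at ωB97M-V/def2-TZVP//B3LYP-D3(BJ)/def2-SVP in the gas phase for the isopropyl member, -54.4 kcal/mol, and that for the methoxymethyl member, -54.8 kcal/mol, are about the same.

I return to the barriers once more, now on the geometry's own footing: the barrier in electronic energy above the reactant at its lowest located minimum at B3LYP-D3(BJ)/def2-SVP in the gas phase for the isopropyl member, 33.8 kcal/mol, and that for the methoxymethyl member, 34.7 kcal/mol, are about the same.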